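Two bonds have to form in `C1C[N+:2]([O-:8])=[CH:7]C1.CC[C:9](C)=[S:5]>>CC[C@:9]1(C)[O:8][N:2]2CCC[C@H:7]2[S:5]1`: C7-S5 and O8-C9. The double bonds give way to make room for them: C7-N2 drops to a single bond, and S5-C9 drops to a single bond. As drawn, from left to right, this step is a 1,3-dipolar cycloaddition of a nitrone to a thiocarbonyl group.

Now the drawing, before any number. Partner A is `[O-:8][N+:2]1=[CH:7]CCC1`, which bears N2, C7 and O8, and partner B is `CC[C:9](C)=[S:5]`, which bears S5 and C9. In partner A, N2, C7 and three methylene groups make a five-membered ring. O8 carries the negative formal charge, N2 carries the positive one, and C7 carries one hydrogen. Partner B has no ring: S5 is bonded to C9 alone, and C9 carries a methyl and an ethyl group. Note to self: keep the pairs straight, C7 with S5 and O8 with C9. A new five-membered ring closes through N2, C7, S5, C9 and O8, and it shares C7-N2 with the ring already there. C7 and C9 are both stereocentres in the product as drawn.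

Open questions: how long are the new bonds at the saddle point, how far has each come, which partner gives electrons, what does the bending cost, how high is the climb, and where does the step end?

At the saddle point the reacting atoms form a ring of five atoms, and the arrangement is exo. The optimised structure has lengths of 2.52 Å for C7-S5 and 1.97 Å for O8-C9 at the transition state. For scale, the product end of the path has a C7-S5 distance of 1.88 Å at the product end of the path and an O8-C9 distance of 1.46 Å.

Charges are IAO charges and bond orders are Wiberg bond orders in the IAO basis, at B3LYP-D3(BJ)/def2-SVP. How far has each new bond come? C7-S5 has made 33% of its change in bond order at the transition state, and O8-C9 has made 42% of its change in bond order. On average the two forming bonds stand at 38% of their change in bond order, and the transition state is early. And the bonds already present among these atoms? At the saddle point they stand at a bond order of 1.43 for C7-N2 at the transition state, a bond order of 1.41 for S5-C9 and a bond order of 1.18 for O8-N2.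

Which partner gives electrons? The frontier orbitals come in here: the gap from the HOMO of partner B to the LUMO of partner A at B3LYP-D3(BJ)/def2-SVP, 5.4 eV, is larger than the gap from the HOMO of partner A to the LUMO of partner B at B3LYP-D3(BJ)/def2-SVP, 3.9 eV. At the saddle point, partner A has given up 0.15 e of charge at the transition state, and partner B has taken up 0.15 e of charge at the transition state. On partner A, the calculation pairs O8 with a charge of -0.51 e at the reactant end of the path with O8 with a charge of -0.42 e at the transition state. On partner B, it pairs S5 with a charge of -0.16 e at the reactant end of the path with S5 with a charge of -0.25 e at the transition state.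

Now the energies. Unless something else is named, barriers are counted from the complex of the two partners and given in electronic energy, in the gas phase, at ωB97M-V/def2-TZVP//B3LYP-D3(BJ)/def2-SVP. What does it take to bend each partner into shape? The electronic distortion energy of partner A at B3LYP-D3(BJ)/def2-SVP in the gas phase, 8.8 kcal/mol, and that of partner B, 8.8 kcal/mol, are about the same. Against that cost stands an electronic interaction energy of -26.4 kcal/mol between the two distorted partners at the transition state at B3LYP-D3(BJ)/def2-SVP in the gas phase.

How high is the step? The calculation gives a barrier of 4.3 kcal/mol in electronic energy above the complex of the two partners at ωB97M-V/def2-TZVP//B3LYP-D3(BJ)/def2-SVP in the gas phase. And where does it end? Next comes a reaction energy of -20.2 kcal/mol in electronic energy between the minima at the two ends of the path at ωB97M-V/def2-TZVP//B3LYP-D3(BJ)/def2-SVP in the gas phase.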